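`C[CH2:7][C:3](=O)[C@@H:6](N)[CH:8]=O`

I start with the ring. Four atoms do the work: C7, C3, C6 and C8, and at the saddle point these reacting atoms form a ring of four.

Let me read the reactant, `C[CH2:7][C:3](=O)[C@@H:6](N)[CH:8]=O`. C7 is a methylene carbon and it is bonded to the ketone carbon C3. C3 is bonded to C6, the carbon that bears the amino group. C6 carries the aldehyde carbon C8. So the chain runs C7, C3, C6, C8, and its two ends are not bonded to each other.

Now the products, `N[CH:6]=[C:3]=O` and `C[CH2:7][CH:8]=O`. In the aldehyde product C7 is attached to C8. I commit to that: C7-C8 forms. C8 is no longer on C6, so C6-C8 breaks. C7 is no longer on C3, so C7-C3 breaks. What stays between the two cuts is C6-C3, which rises to a double bond. The ethyl group and the formyl group have left the middle of the molecule as one piece. I write the whole step down once: `C[CH2:7][C:3](=O)[C@@H:6](N)[CH:8]=O>>N[CH:6]=[C:3]=O.C[CH2:7][CH:8]=O`.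

One bond made and two bonds cut, within four atoms. How high is the saddle point for that? And how does the number depend on the level that is asked?

I fix the convention: barriers are counted from the minimum at the reactant end of the path; unless something else is named they are given in electronic energy, in the gas phase, at B3LYP-D3(BJ)/def2-SVP. The geometries belong to that level; the other levels are single points on them.

The barriers come next: with the saddle point and the minima on both sides kept as optimised at B3LYP-D3(BJ)/def2-SVP, the barrier in electronic energy above the minimum at the reactant end of the path in the gas phase comes to 82.4 kcal/mol at B3LYP-D3(BJ)/def2-SVP, 83.4 kcal/mol at B3LYP/def2-SVP and 83.3 kcal/mol at ωB97M-V/def2-TZVP.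

What does the step cost between its two ends? At the geometry's own level I find a 28.0 kcal/mol reaction energy in electronic energy between the minima at the two ends of the path at B3LYP-D3(BJ)/def2-SVP in the gas phase. With the dispersion term left out there is a 26.8 kcal/mol reaction energy in electronic energy between the minima at the two ends of the path at B3LYP/def2-SVP//B3LYP-D3(BJ)/def2-SVP in the gas phase. The third level yields a 28.6 kcal/mol reaction energy in electronic energy between the minima at the two ends of the path at ωB97M-V/def2-TZVP//B3LYP-D3(BJ)/def2-SVP in the gas phase.

Now the shifts in the barrier. As for the dispersion term, at B3LYP-D3(BJ)/def2-SVP, in electronic energy, the D3(BJ) dispersion term moves the barrier, counted from the minimum at the reactant end of the path, by 0.9 kcal/mol, which counts as about the same. As for the third level, in electronic energy in the gas phase, the change from B3LYP-D3(BJ)/def2-SVP to ωB97M-V/def2-TZVP//B3LYP-D3(BJ)/def2-SVP moves the barrier, counted from the minimum at the reactant end of the path, by 0.8 kcal/mol, which counts as about the same.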